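`C1CCC(C[C@:4]2([Cl:5])[N:1]=[N:9]2)C1`

The bonds to name are C4-N1, C4-N9, N1-N9 and Cl5-C4, all of them in the reaction as drawn: `C1CCC(C[C@:4]2([Cl:5])[N:1]=[N:9]2)C1>>C1CCC(C[C:4][Cl:5])C1.[N:1]#[N:9]`. The step drawn here, read from left to right, is a loss of dinitrogen from a diazirine to a carbene.

The reactant `[Cl:5][C:4]1(CC2CCCC2)[N:1]=[N:9]1` is a neutral molecule with two rings joined through a methylene carbon. One ring has three members: C4, N1 and N9. C4 is bonded to both nitrogens, and the two nitrogens share a double bond. Neither nitrogen carries any further atom. Outside that ring, C4 holds two substituents: the chlorine Cl5 and the methylene carbon, which has no label. That gives C4 four bonds, two inside the ring and two outside it. The methylene carbon is bonded to the other ring, a saturated five-membered carbocycle of unlabelled atoms, and it is attached there through one ring carbon. None of these unlabelled atoms is a reacting atom, and none of their bonds stands among the bonds that change.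

Two bonds break, C4-N1 and C4-N9, and the three-membered ring opens with them. No bond forms between atoms that were apart, and one molecule gives two. N1 and N9 make up `N#N`, joined to each other by a triple bond and to nothing else. The other product, `[Cl:5][C:4]CC1CCCC1`, has C4 with two bonds, one to Cl5 and one to the methylene carbon, and with no hydrogen. Cl5-C4 is drawn as a single bond on both sides of the arrow.

Counted from the reactant at its lowest located minimum; in this class one molecule passes through the saddle point; all at B3LYP-D3(BJ)/def2-SVP in the gas phase, the geometries and harmonic frequencies too. Vibrations keep half a quantum each even at absolute zero: the zero-point energy; its change on the way to the saddle point goes into the barrier. A correction of -2.2 kcal/mol leads from 36.3 kcal/mol in electronic energy to 34.1 kcal/mol with zero-point energy. 53 reactions of the class are counted: their median correction is -2.0 kcal/mol, and four of five run from -2.4 kcal/mol to -1.7 kcal/mol. Taking 2.0 kcal/mol off the electronic barrier of each of these reactions gave the one with zero-point energy to within 0.4 kcal/mol in at least four cases in five: the margin to keep. Here: 34.3 kcal/mol with the median correction, 34.1 kcal/mol by the calculation: 0.2 kcal/mol apart, inside the margin.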